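`C=C/[CH:6]=[CH:2]\[CH:8]=[CH:7]/[CH2:1]C(F)(F)F>>C=C[CH2:6]/[CH:2]=[CH:8]\[CH:7]=[CH:1]\C(F)(F)F`

`C=C/[CH:6]=[CH:2]\[CH:8]=[CH:7]/[CH2:1]c1cccc([N+](=O)[O-])c1>>C=C[CH2:6]/[CH:2]=[CH:8]\[CH:7]=[CH:1]\c1cccc([N+](=O)[O-])c1`

Taken from left to right as drawn, the one reaction is a [1,5]-sigmatropic hydrogen shift and so is the other.

The trifluoromethyl member and the 3-nitrophenyl member share one unbranched chain of seven carbon atoms: C1, C7, C8, C2 and C6 in that sequence, with a vinyl end on C6. The left-hand side of each reaction is an open-chain triene whose double bonds are the vinyl end, C2-C6 and C7-C8; C1 is a saturated carbon that bears H1, a second hydrogen and the varied group. The right-hand side of each reaction is again an open-chain triene, now with C6 as the saturated carbon, bearing H1 and a second hydrogen between the vinyl end and C2. In both members the right-hand side has a new bond, H1-C6, and the bond H1-C1 is lost. C1-C7 rises to a double bond and C8-C2 rises to a double bond, while C7-C8 drops to a single bond and C2-C6 drops to a single bond. The one group changed from member to member is the substituent on C1. On each side of each reaction it sits directly on C1, an atom whose bonds change. The trifluoromethyl group is attached through its carbon, which bears the three fluorine atoms. The 3-nitrophenyl group is attached through a ring carbon, and its nitro group stands further off, meta to that carbon.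

For both members the reaction energy is taken between the reactant and the product, each at its lowest located minimum, right-hand side less left-hand side; gas phase and electronic energy are common to the four reaction energies; at neither level is a structure relaxed again: reactants and products stand as optimised at B3LYP-D3(BJ)/def2-SVP; a difference of 1.0 kcal/mol or less is too close to call; above that, the lower reaction energy is the more negative or less positive one.

The trifluoromethyl member has a reaction energy of 7.6 kcal/mol at B3LYP/def2-SVP, the 3-nitrophenyl member one of 0.1 kcal/mol; the difference comes to 7.5 kcal/mol, and the lower value belongs to the 3-nitrophenyl member.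

The reaction energies at B3LYP-D3(BJ)/def2-SVP are 7.8 kcal/mol (the trifluoromethyl member) and 0.9 kcal/mol (the 3-nitrophenyl member): the 3-nitrophenyl member is lower in reaction energy by 6.9 kcal/mol.

Run the 3-nitrophenyl member's reaction forwards and the trifluoromethyl member's backwards, on paper: the energy of that exchange is the 3-nitrophenyl member's reaction energy less the trifluoromethyl member's.

Putting B3LYP-D3(BJ)/def2-SVP in place of B3LYP/def2-SVP shifts the trifluoromethyl member's reaction energy by +0.2 kcal/mol and the 3-nitrophenyl member's by +0.8 kcal/mol; with its sign, the difference is -7.5 kcal/mol before and -6.9 kcal/mol after the change, 0.6 kcal/mol apart.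

Within the class (146 counted pairs from 105 reactions), this change of level shifts a reaction energy by 0.6 kcal/mol and the difference within a pair by 0.4 kcal/mol, median sizes; in eight pairs out of ten the difference changes by at most 0.8 kcal/mol; a lower member can be named at B3LYP/def2-SVP in 77 pairs: at B3LYP-D3(BJ)/def2-SVP the same member is lower in 68, the other in none, and the call is too close in 9; this pair was itself counted.

For a pair of the class that was not counted, take the difference as it stands at B3LYP/def2-SVP and use that value at B3LYP-D3(BJ)/def2-SVP: eight pairs out of ten stay within 0.8 kcal/mol; in 68 of the 77 ranked pairs the lower member stays the same; the 0.4 kcal/mol of a difference compares with 0.6 kcal/mol for a reaction energy on its own: larger, though not double; the counts compare one setting with the other and give no verdict on either level.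

Carried over unchanged, this pair's difference would be off by 0.6 kcal/mol, within the 0.8 kcal/mol allowed; and the 3-nitrophenyl member keeps the lower reaction energy from B3LYP/def2-SVP to B3LYP-D3(BJ)/def2-SVP.

How often such an estimate holds was counted on some computed cases of the class; for further cases it may hold less often.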